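Looking at `C(c1cc(c(OC)cc1)OC)[C:8](=[CH2:1])c1cc(c(OC)c(c1)OC)OC.C[N:4]([CH2:2])C>>O(C)c1c(cc(cc1OC)[C:8](Cc1cc(c(cc1)OC)OC)[CH2:1][CH2:2][N:4](C)C)OC`, the forecaster thought first of the new radical at C8. What happens here is an addition of a carbon radical at the methylene end of a vinyl arene. In the drawing C8 carries the trimethoxyphenyl ring and a dimethoxybenzyl group, and C2 is bonded to N4. The forecaster reasoned that a well-stabilised radical and a sigma bond in place of a pi bond should make the step clearly exothermic. The forecaster concluded that the transition state should be early, with a long forming bond.

How willing should the attacking radical be? The forecaster reasoned that the lone pair on N4 would donate into the singly occupied orbital at C2. That should make the radical less reactive than a simple alkyl radical, though strongly nucleophilic. The forecaster judged that the three methoxy groups and the benzylic substituent would make the alkene electron-rich. The polar match should be poor, so charge transfer should give little help at the transition state. Some pyramidalisation and some loss of the nitrogen stabilisation should have to be paid for as C2 begins to bond. Aryl conjugation should still lower the barrier considerably, since spin should begin to spread into the ring.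

What should the attraction between the partners add? The forecaster reasoned that the large, polarisable substrate would bind the radical through dispersion. Part of that attraction should be lost at the geometry needed for addition, and the barrier from the bound pair should stand above the value from separated species. The forecaster expected C1-C2 in the transition structure to be typical of an early radical addition.

What do the computed structures say? A neural network potential named OrbMol v2 produced energies and geometries. Barriers start from the complex of the two partners, in gas-phase electronic energy.

How high is the barrier? The addition comes with a barrier of 7.9 kcal/mol. The blind guess of 8.0 kcal/mol for the barrier was 0.1 kcal/mol too high. The barrier is counted from one conformer and arrangement of the partners, and a lower one is not ruled out.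

What is the energy balance of the step? The calculation assigns it a -20.2 kcal/mol reaction energy, between the minima at either end.

What happens in the bond between the two alkene carbons? The computed geometries show C1-C8 of length 1.33 Å in the path's first minimum, C1-C8 measuring 1.36 Å in the transition state and C1-C8 measuring 1.49 Å at the product end of the path.

And in the bond to nitrogen? The same three structures have an N4-C2 length of 1.37 Å at the reactant end of the path, N4-C2 measuring 1.37 Å in the transition structure and N4-C2 measuring 1.45 Å at the path's product end.

How far apart do the two joining carbons stand? The optimised product has a C1-C2 separation of 1.55 Å at the product end of the path. The saddle point has C1-C2 measuring 2.30 Å in the transition state. The forecast of 2.32 Å for C1-C2 came out 0.02 Å too long. The potential imitates ωB97M-V in def2-TZVPD.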